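How does the step `C[Si](C)(C)Cc1cc[n:1][c:4]([N:9]=[N+:3]=[N-:6])c1>>C[Si](C)(C)Cc1cc[n:1]2[c:4](c1)[n:9][n:3][n:6]2` run from its reactant end to its product end, and where on that path does the transition state lie?

One bond has to be made, N1-N6, and no bond has to be broken. C4-N9 and N3-N6 are present on both sides of the arrow, so neither of them is made or broken. In the reactant N1 is the nitrogen of the pyridine ring, and C4 is the ring carbon next to it. C4 carries the azide chain through N9; the chain runs on to N3, which bears the formal plus charge, and ends at N6, which bears the formal minus charge. N6 has no bond to N1 in this drawing. On the product side N6 is joined to N1, so a ring closes through N1, C4, N9, N3 and N6, and the formal charges of the chain are gone from the drawing. The reactant has one ring, six-membered. The product has two rings fused to each other, one six-membered and one five-membered. The trimethylsilylmethyl group is attached to the ring in both structures, and none of its bonds is among those that change.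

As drawn, from left to right, this step is an azide-tetrazole ring closure.

Three things are open. What is the height of the barrier? Where does the transition state lie in the stretch in which the bonds change? How do the two ends of the path compare in energy?

To follow the path, energies and bond orders are needed. The level is B3LYP-D3(BJ)/def2-SVP in the gas phase and the energies are given in electronic energy, unless something else is named; a barrier is counted from the minimum at the reactant end of the path. The bond orders are of Wiberg's kind, in the IAO basis.

The atoms to watch are N1 and N6, the pair that ends up bonded. Near the start of the stretch, the gap between them is the thing to read. At 3% of the stretch of the path in which the bonds change the electronic energy at B3LYP-D3(BJ)/def2-SVP in the gas phase is 14.2 kcal/mol above the minimum at the reactant end of the path, with N1-N6 at 2.44 Å (bond order 0.09).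

The next thing to look for is the summit of the path. The transition state comes at 47% of the stretch of the path in which the bonds change. Judged by how far the bond changes have come, the transition state is early. The path runs in one stage. The climb to that summit comes out as a barrier in electronic energy above the minimum at the reactant end of the path at B3LYP-D3(BJ)/def2-SVP in the gas phase that comes to 20.3 kcal/mol, beside a barrier in electronic energy above the minimum at the reactant end of the path at ωB97M-V/def2-TZVP//B3LYP-D3(BJ)/def2-SVP in the gas phase that comes to 19.9 kcal/mol.

What do N1 and N6 look like on the other side of the transition state? At 49% of the stretch of the path in which the bonds change the electronic energy at B3LYP-D3(BJ)/def2-SVP in the gas phase is 20.3 kcal/mol above the minimum at the reactant end of the path, with N1-N6 at 1.97 Å (bond order 0.46). At 49% of that stretch the path is not yet at its end: the energy there lies 19.0 kcal/mol above the minimum at the product end of the path. The step has a reaction energy of 1.3 kcal/mol in electronic energy between the minima at the two ends of the path at B3LYP-D3(BJ)/def2-SVP in the gas phase. B3LYP-D3(BJ)/def2-SVP puts this step's reaction energy too high: on the same geometries ωB97M-V/def2-TZVP gives -4.3 kcal/mol. In electronic energy the step is therefore downhill, not uphill.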